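Take a look at the step on the board: `C1C[C:4](=[O+:5][O-:9])C1.COC(=O)CCC[SH:7]>>COC(=O)CCC[S:7][C:4]1([O:5][OH:9])CCC1`. Start with the left-hand partner, which holds a four-membered carbon ring. C4 is the ring atom that carries the oxygens, and its two ring neighbours are methylene groups. C4 is double-bonded to O5, O5 bears the formal positive charge, and O9, the terminal oxygen, bears the formal negative charge. Now the other partner. What sits on S7? You find H7 on one side and, on the other, a chain of three methylene groups that ends at a methyl ester group.

The step drawn here, read from left to right, is an addition of the S-H bond of a single thiol molecule across a carbonyl oxide, computed in the gas phase.

What has to change to get from left to right? Compare the two sides atom by atom. C4-S7 forms, so in the product C4 carries both S7 and O5. O9-H7 forms as well, and S7-H7 breaks: H7 has moved from the sulfur to the terminal oxygen. C4-O5 drops to a single bond. The carbon ring is intact on both sides, and the ester group at the other end of the chain is the same on both sides too.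

Two conventions before we walk along the path. Unless the sentence names something else, read every energy as electronic energy at B3LYP-D3(BJ)/def2-SVP in the gas phase and every barrier as measured from the complex of the two partners. Bond orders are Wiberg bond orders in the IAO basis.

Where does the transition state lie? 30% of the stretch of the path in which the bonds change lies before the transition state. Look at C4, S7, O9 and H7 there: the point at 30% of the stretch of the path in which the bonds change has an electronic energy at B3LYP-D3(BJ)/def2-SVP in the gas phase of 1.7 kcal/mol above the complex of the two partners, with 2.59 Å for C4-S7 (bond order 0.27), 1.63 Å for O9-H7 (0.19), 1.44 Å for S7-H7 (0.78). How does that place rank on the scale from early to late? Early or late is judged here by the bond orders: on average the three forming and breaking bonds have come 21% of their way at the transition state (early under 40%, late over 60%), which makes it early; the place on the way, in per cent of the stretch, is a second measure. For the saddle point the calculation gives a barrier that comes to 1.7 kcal/mol in electronic energy above the complex of the two partners at B3LYP-D3(BJ)/def2-SVP in the gas phase. Beside it stands a barrier that comes to 4.0 kcal/mol in electronic energy above the complex of the two partners at ωB97M-V/def2-TZVP//B3LYP-D3(BJ)/def2-SVP in the gas phase.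

Along the path the bonds change in one stage. Do O9-H7 and S7-H7 change together, or one after the other? Along the path O9-H7 and S7-H7 change together. And how far along are those two at the transition state? O9-H7 and S7-H7 are about equally far along at the transition state. Where along the stretch does each of the three bonds reach the midpoint of its change? C4-S7 has made half of its change by 45% of the stretch of the path in which the bonds change, O9-H7 has made half of its change by 42% of that stretch, and S7-H7 has made half of its change by 43% of that stretch.

Now keep your eye on C4, S7 and H7: the point at 95% of the stretch of the path in which the bonds change has an electronic energy at B3LYP-D3(BJ)/def2-SVP in the gas phase of 27.6 kcal/mol below the complex of the two partners, with 2.00 Å for C4-S7 (bond order 0.87), 0.99 Å for O9-H7 (0.77), 2.15 Å for S7-H7 (0.11). From the point at 95% of that stretch the energy has 7.4 kcal/mol yet to fall to the minimum at the product end of the path. The step has a reaction energy that comes to -35.0 kcal/mol in electronic energy between the minima at the two ends of the path at B3LYP-D3(BJ)/def2-SVP in the gas phase.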